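Take the step `COC(OC)[N+:9]([CH-:1][C:4](OC)=[CH2:3])=[CH2:2]>>COC(OC)[N:9]1[CH:1]=[C:4](OC)[CH2:3][CH2:2]1`. Start with what sits on and next to the atoms that take part. N9 carries the positive charge as drawn and is bonded to three carbons: C2, a methylene end joined to it by a double bond; C1, which holds one hydrogen and the negative charge; and a carbon outside the reacting chain that bears two methoxy groups and a hydrogen. Next to C1 stands C4, which carries a methoxy group of its own and a double bond to C3, the second methylene end. Read along the chain, the atoms run C2, N9, C1, C4, C3, with a bare methylene at each end.

Now for what the drawing asks of those atoms. C2-C3 forms and joins the two ends. C1-C4 rises to a double bond. N9-C2 drops to a single bond, and C4-C3 does likewise. The product has a five-membered ring holding the nitrogen, and both charges are gone from the drawing. As drawn, from left to right, this step is a 1,5-electrocyclisation of a C-vinyl azomethine ylide.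

A chemist planning around this step wants one figure for the barrier, yet a single saddle point can be quoted as several numbers, all correct. Which figure does one start from, and how far apart do the figures stand when the method for the energy changes?

For a fixed reference, here the level is ωB97M-V/def2-TZVP//B3LYP-D3(BJ)/def2-SVP in the gas phase, energies are told in electronic energy and a barrier is measured from the reactant at its lowest located minimum, save where something else is named. The ring closure faces an 8.4 kcal/mol barrier at ωB97M-V/def2-TZVP//B3LYP-D3(BJ)/def2-SVP in the gas phase, in electronic energy, above the reactant at its lowest located minimum.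

Now keep the structures exactly as they are, saddle point and both minima, and change only the method that works out the energy. Side by side, the barrier in electronic energy above the reactant at its lowest located minimum in the gas phase, always with the saddle point and the minima on both sides as optimised at B3LYP-D3(BJ)/def2-SVP, comes to 10.1 kcal/mol at B3LYP-D3(BJ)/def2-SVP, 8.3 kcal/mol at B3LYP-D3(BJ)/6-31G(d), 9.3 kcal/mol at PBE0-D3(BJ)/def2-SVP, 9.0 kcal/mol at ωB97X-D/6-311+G(d,p) and 8.4 kcal/mol at ωB97M-V/def2-TZVP. Three of these can be read, one at a time, against the method that made the structures. For the first, from B3LYP-D3(BJ)/def2-SVP to B3LYP-D3(BJ)/6-31G(d)//B3LYP-D3(BJ)/def2-SVP the barrier, counted from the reactant at its lowest located minimum, falls by 1.8 kcal/mol; both barriers are in electronic energy in the gas phase. For the second, from B3LYP-D3(BJ)/def2-SVP to PBE0-D3(BJ)/def2-SVP//B3LYP-D3(BJ)/def2-SVP the barrier, counted from the reactant at its lowest located minimum, moves by 0.8 kcal/mol: the two values count as about the same; both barriers are in electronic energy in the gas phase. For the third, from B3LYP-D3(BJ)/def2-SVP to ωB97X-D/6-311+G(d,p)//B3LYP-D3(BJ)/def2-SVP the barrier, counted from the reactant at its lowest located minimum, falls by 1.1 kcal/mol; both barriers are in electronic energy in the gas phase.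

That leaves the far side of the saddle point, where the ring is closed. The ring closure has a -48.7 kcal/mol reaction energy at ωB97M-V/def2-TZVP//B3LYP-D3(BJ)/def2-SVP in the gas phase, in electronic energy, between the minima at the two ends of the path. The path also has a -42.0 kcal/mol reaction energy at B3LYP-D3(BJ)/def2-SVP in the gas phase, in electronic energy, between the minima at the two ends of the path.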